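`C[C@H:7]1[O:6][C:5](=O)[CH2:3][CH:2]=[C:9]1C(=O)C(F)(F)F>>C/[CH:7]=[C:9](\C(=O)C(F)(F)F)[CH:2]=[CH2:3].O=[C:5]=[O:6]`

`CC(C)[C:9]1=[CH:2][CH2:3][C:5](=O)[O:6][C@H:7]1C>>CC(C)/[C:9]([CH:2]=[CH2:3])=[CH:7]\C.O=[C:5]=[O:6]`

One class holds both reactions shown: taken from left to right as drawn, either one is a retro-hetero-Diels-Alder loss of carbon dioxide from a 3,6-dihydro-2-pyranone to a diene.

Both reactions have a six-membered ring on the left-hand side and two molecules on the right-hand side. The ring atoms are C7, O6, C5, C3, C2 and C9, each bonded to the next and C9 closing onto C7; C5 carries a carbonyl oxygen outside the ring, C7 a methyl group, and C2 and C9 share a double bond. The right-hand side holds an open-chain diene and carbon dioxide. The carbon dioxide consists of C5, O6 and the carbonyl oxygen, and the diene has the chain C3, C2, C9, C7. Two bonds of the ring are gone on that side: C3-C5 and C7-O6. C3-C2 rises to a double bond, C9-C7 rises to a double bond and O6-C5 rises to a double bond, while C2-C9 drops to a single bond. The one group that changes stands on C9: a trifluoroacetyl group in the trifluoroacetyl member, an isopropyl group in the isopropyl member. On both sides it is bonded directly to C9, itself an atom whose bonds change; on the right-hand side C9 is an inner carbon of the diene, bonded to C2 and C7.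

Reaction energies are ranked with their signs, the more negative being the lower, and not ranked at 1.0 kcal/mol or less apart; either member's reaction energy is a difference between the separate, relaxed molecules of the two sides: right-hand side less left-hand side; the reaction energies compared are electronic ones, for the gas phase; the same structures, those optimised at B3LYP-D3(BJ)/def2-SVP, are used at both levels.

The trifluoroacetyl member's reaction energy at B3LYP-D3(BJ)/def2-SVP amounts to 8.7 kcal/mol, the isopropyl member's to 7.3 kcal/mol; the difference comes to 1.4 kcal/mol, and the lower value belongs to the isopropyl member.

The reaction energies at B3LYP-D3(BJ)/def2-TZVP are 3.0 kcal/mol (the trifluoroacetyl member) and 1.2 kcal/mol (the isopropyl member), so that the isopropyl member lies 1.8 kcal/mol lower.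

Run the isopropyl member's reaction forwards and the trifluoroacetyl member's backwards, on paper: the energy of that exchange is the isopropyl member's reaction energy less the trifluoroacetyl member's.

The shifts from B3LYP-D3(BJ)/def2-SVP to B3LYP-D3(BJ)/def2-TZVP are -5.7 kcal/mol (the trifluoroacetyl member) and -6.1 kcal/mol (the isopropyl member); with its sign, the difference is -1.4 kcal/mol before and -1.8 kcal/mol after the change, 0.4 kcal/mol apart.

From 306 reactions of this class 387 pairs were formed and counted: this change of level shifts a reaction energy by 6.6 kcal/mol and the difference within a pair by 0.3 kcal/mol, median sizes; in eight pairs out of ten the difference changes by at most 0.8 kcal/mol; ranking is possible at B3LYP-D3(BJ)/def2-SVP for 285 pairs: at B3LYP-D3(BJ)/def2-TZVP the ranking comes out the same in 259, opposite in none, too close to call in 26; that count includes this pair.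

Looking ahead to the next pair of this class, estimate the difference at B3LYP-D3(BJ)/def2-TZVP by the one at B3LYP-D3(BJ)/def2-SVP; eight times out of ten the two lie within 0.8 kcal/mol; of the 285 ranked pairs the ranking survives in 259; one reaction energy alone shifts by 6.6 kcal/mol in the median, at least double the 0.3 kcal/mol of a difference; whether either level is right in itself, these counts do not say.

Held against that rule, this pair's difference changes by 0.4 kcal/mol, within the rule's 0.8 kcal/mol; the isopropyl member stays the lower member, at B3LYP-D3(BJ)/def2-SVP and at B3LYP-D3(BJ)/def2-TZVP.

How often such an estimate holds was counted on some computed cases of the class; for further cases it may hold less often.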